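The thought on seeing `Fc1cc(F)cc([S@@:1]([S:3][CH3:2])=[O:9])c1>>[CH2:2]=[S:3].Fc1cc(F)cc([S:1][OH:9])c1` goes straight to the link between S1 and S3, with O9 on S1 and H2 on C2, the methyl carbon bonded to S3. As drawn, from left to right, this step is a syn elimination of a thiosulfinate over five centres, giving a thiocarbonyl compound and a sulfenic acid. As drawn, H2-O9 forms, H2-C2 breaks and S3-S1 breaks. The fragment holding C2 and S3 leaves as `[CH2:2]=[S:3]`, and the aryl sulfur S1 keeps O9, now bearing the former H2, in `OSc1cc(F)cc(F)c1`.

The forecaster reasoned that S3-S1 would be weak and long and would cost little to stretch. The forecaster judged that O9 would serve as a good internal base, with lone pairs well placed to reach H2. Against that, H2 was mistakenly thought to sit on an unactivated methyl carbon, though the neighbouring sulfur S3 makes that C-H more acidic than a plain alkyl one. The forecaster argued that a carbon-sulfur pi bond would be intrinsically poor, so that the products should gain little stabilisation. The two fluorines on the ring were thought to be too remote to matter much for a step centred on the methyl group. The forecaster reasoned its way from these opposing effects to one figure for the barrier. The forecaster expected H2-C2 to be stretched well past its normal length, with H2 not yet on O9. S3-S1 was expected to be clearly elongated from a normal single bond. The hydrogen transfer and the sulfur-sulfur cleavage should be roughly synchronous, and the forecaster concluded that the transition state would be central.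

The calculated path opens with an H2-C2 distance of 1.10 Å at the reactant end of the path and moves on to an H2-C2 distance of 1.41 Å at the transition state. The forecast of 1.40 Å for H2-C2 is 0.01 Å shorter than the calculated value and counts as a hit. The sulfur-sulfur link starts at an S3-S1 distance of 2.20 Å at the reactant end of the path and stands at an S3-S1 distance of 2.60 Å at the transition state. The forecast of 2.75 Å for S3-S1 is 0.15 Å longer than the calculated value and counts as a hit. Oxygen takes up H2 through an H2-O9 distance of 1.20 Å, and the path ends at an H2-O9 distance of 0.99 Å at the product end of the path.

The energy of the step comes next, and unless something else is named, an energy here is an electronic energy with zero-point energy at ωB97M-V/def2-TZVP on geometries from B3LYP-D3(BJ)/def2-SVP in the gas phase and a barrier is counted from the reactant at its lowest located minimum. Between the two sides of the equation lies a 22.6 kcal/mol reaction energy at ωB97M-V/def2-TZVP//B3LYP-D3(BJ)/def2-SVP in the gas phase, in electronic energy with zero-point energy, between the separate, relaxed molecules of the two sides. For the climb itself, on the geometries optimised at B3LYP-D3(BJ)/def2-SVP, the saddle point's and those of the minima on both sides, the barrier in electronic energy with zero-point energy above the reactant at its lowest located minimum in the gas phase comes to 14.5 kcal/mol at B3LYP-D3(BJ)/def2-SVP, 24.2 kcal/mol at M06-2X/def2-TZVP, 21.0 kcal/mol at ωB97X-D/6-311+G(d,p), 18.0 kcal/mol at ωB97X-D/def2-SVP and 26.4 kcal/mol at ωB97M-V/def2-TZVP. The blind forecast of 35.0 kcal/mol for the barrier in electronic energy with zero-point energy above the reactant at its lowest located minimum at ωB97M-V/def2-TZVP//B3LYP-D3(BJ)/def2-SVP in the gas phase lies 8.6 kcal/mol over the calculated value.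

What remains is the look of the transition state, and charges are IAO charges and bond orders are Wiberg bond orders in the IAO basis, at B3LYP-D3(BJ)/def2-SVP. The oxygen O9 carries -0.81 e on O9 at the reactant end of the path and then -0.64 e on O9 at the transition state. The sulfinyl sulfur S1 carries 0.98 e on S1 at the reactant end of the path and then 0.71 e on S1 at the transition state. The migrating atom H2 carries 0.16 e on H2 at the reactant end of the path and then 0.25 e on H2 at the transition state. Bond by bond, the saddle region shows a bond order of 0.47 for H2-O9, a bond order of 0.41 for H2-C2 and a bond order of 0.39 for S3-S1. The bond order of H2-C2 at the transition state, 0.41, and that of S3-S1, 0.39, are about the same. The carbon-sulfur link of the departing fragment stands at a bond order of 1.42 for C2-S3 at the transition state. Along the path the bonds change in one stage. Along the path H2-C2 and H2-O9 change together. The three forming and breaking bonds have made 58% of their change in bond order on average at the transition state, with a synchronicity of 0.99 at the transition state. At the transition state, H2-O9, H2-C2 and S3-S1 are about equally far along. The blind forecast that the transition state would be central holds: the transition state is central.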